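In `C=[C:7]([CH:5]=[O:9])[CH:6](N)[OH:4]` the carbon C7 carries three things: a terminal methylene group joined by a double bond, the aldehyde carbon C5 with its oxygen O9, and the carbon C6. C6 in turn bears an amino group and the hydroxyl oxygen O4, whose hydrogen is H4.

Which bonds must change to reach `N[CH:6]=[O:4]` and `C=[C:7]=[CH:5][OH:9]`? The hydrogen H4 changes its oxygen: O4-H4 breaks and O9-H4 forms. The link between the two fragments, C6-C7, breaks. C6-O4 rises to a double bond, C7-C5 rises to a double bond, and C5-O9 drops to a single bond.

What shape does the saddle point take? The reacting atoms H4, O4, C6, C7, C5 and O9 form a ring of six atoms there. The saddle point and the minima on both sides of it were optimised at B3LYP-D3(BJ)/def2-SVP in the gas phase; every other level is a single point on those geometries.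

How high is the climb, and how much does the number move when the level changes? An energy needs its convention, and here barriers are counted from the minimum at the reactant end of the path; unless something else is named they are given in electronic energy, in the gas phase, at B3LYP-D3(BJ)/def2-SVP.

What does the dispersion term do by itself? The calculation gives a direct reply: at B3LYP-D3(BJ)/def2-SVP, in electronic energy, the D3(BJ) dispersion term moves the barrier, counted from the minimum at the reactant end of the path, by 0.1 kcal/mol, which counts as about the same.

What happens on going to the next level in the row? According to the calculation, in electronic energy in the gas phase, the change from B3LYP-D3(BJ)/def2-SVP to M06-2X/def2-TZVP//B3LYP-D3(BJ)/def2-SVP raises the barrier, counted from the minimum at the reactant end of the path, by 6.1 kcal/mol.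

And for the remaining level? Here the calculation finds that in electronic energy in the gas phase, the change from B3LYP-D3(BJ)/def2-SVP to ωB97M-V/def2-TZVP//B3LYP-D3(BJ)/def2-SVP raises the barrier, counted from the minimum at the reactant end of the path, by 7.4 kcal/mol.

Where do the barriers themselves stand, level by level, in that same order? The calculation gives them side by side: with the saddle point and the minima on both sides kept as optimised at B3LYP-D3(BJ)/def2-SVP, the barrier in electronic energy above the minimum at the reactant end of the path in the gas phase comes to 33.7 kcal/mol at B3LYP-D3(BJ)/def2-SVP, 33.8 kcal/mol at B3LYP/def2-SVP, 39.8 kcal/mol at M06-2X/def2-TZVP and 41.1 kcal/mol at ωB97M-V/def2-TZVP.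

What does the cleavage cost between the two ends of the path? At the geometry's own level the calculation gives a 9.7 kcal/mol reaction energy in electronic energy between the minima at the two ends of the path at B3LYP-D3(BJ)/def2-SVP in the gas phase. With the dispersion term left out it gives a 7.4 kcal/mol reaction energy in electronic energy between the minima at the two ends of the path at B3LYP/def2-SVP//B3LYP-D3(BJ)/def2-SVP in the gas phase. The next level yields a 12.7 kcal/mol reaction energy in electronic energy between the minima at the two ends of the path at M06-2X/def2-TZVP//B3LYP-D3(BJ)/def2-SVP in the gas phase. The remaining level yields a 13.2 kcal/mol reaction energy in electronic energy between the minima at the two ends of the path at ωB97M-V/def2-TZVP//B3LYP-D3(BJ)/def2-SVP in the gas phase.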